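I start with the drawing: `C[S@:9](=O)[O:5][CH2:8][C:1](F)=[CH2:4]>>C[S@@:9](=O)([CH2:4][C:1](F)=[CH2:8])=[O:5]`. As drawn, from left to right, this step is a [2,3] rearrangement of an allyl sulfinate to an allyl sulfone.

I read the groups. S9 carries a methyl group, a doubly bonded oxygen and O5. O5 links S9 to the methylene carbon C8. C8 sits on C1, and C1 bears the fluorine. C1 is double-bonded to the methylene end C4. So the fluorine stands on the middle carbon of the allyl unit, and neither end carbon bears it.

Now the bonds. C4-S9 forms. C8-O5 breaks. C1-C8 rises to a double bond, and C4-C1 drops to a single bond. O5-S9 rises to a double bond. At the transition state S9, O5, C8, C1 and C4 make a ring of five atoms.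

Which of the two bonds moves first? Or do they move as one? How high is the saddle point, and where does the step end?

I take the geometry. The saddle point has lengths of 2.55 Å for C4-S9 and 2.08 Å for C8-O5 at the transition state. The path opens with C8-O5 at 1.43 Å at the reactant end of the path and closes with C4-S9 at 1.84 Å at the product end of the path.

Next I want bond orders and charges. The charges are IAO charges and the bond orders are of Wiberg's kind, in the IAO basis, at B3LYP-D3(BJ)/def2-SVP. How far has each bond come? C4-S9 has made 29% of its change in bond order at the transition state. C8-O5 has made 63% of its change in bond order. What about the sequence? Along the path C8-O5 changes before C4-S9. And the place on the path? On average the two forming and breaking bonds stand at 46% of their change in bond order at the transition state, and this is a central transition state. Is there any pause along the way? The path has a single stage.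

Where does the charge go as C8-O5 gives way? For O5 I have O5 with a charge of -0.57 e at the reactant end of the path, then O5 with a charge of -0.75 e at the transition state. For S9 I have S9 with a charge of 1.23 e at the reactant end of the path, then S9 with a charge of 1.44 e at the transition state.

Now the climb. I fix the convention. The setting, unless another is named: electronic energy with zero-point energy, ωB97M-V/def2-TZVP//B3LYP-D3(BJ)/def2-SVP, the gas phase, with a barrier measured from the reactant at its lowest located minimum. The calculation gives a barrier that comes to 37.5 kcal/mol in electronic energy with zero-point energy above the reactant at its lowest located minimum at ωB97M-V/def2-TZVP//B3LYP-D3(BJ)/def2-SVP in the gas phase.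

Where does the step end? It ends with a -11.6 kcal/mol reaction energy in electronic energy with zero-point energy between the reactant and the product, each at its lowest located minimum at ωB97M-V/def2-TZVP//B3LYP-D3(BJ)/def2-SVP in the gas phase.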